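`CC(C)/[CH:1]=[S+:8]/[O-:3].CO/[CH:9]=[CH:2]/C`

Class, start with five atoms: C1, S8 and O3 in one molecule, C2 and C9 in the other. These five are the ring in which the bonds change, and here is the step as drawn, so that you can follow each label from left to right: `CC(C)/[CH:1]=[S+:8]/[O-:3].CO/[CH:9]=[CH:2]/C>>CO[C@H:9]1[O:3][S:8][C@@H:1](C(C)C)[C@@H:2]1C`. The step drawn here, read from left to right, is a 1,3-dipolar cycloaddition of a sulfine (a thiocarbonyl oxide) to an alkene. This sulfine has two forms, and this step starts from the one with the larger group on carbon across from the oxygen; its barrier and reaction energy count from that form alone.

Now read the structures with me. What do you have on the left? In `CC(C)/[CH:1]=[S+:8]/[O-:3]` C1 carries the isopropyl group and one hydrogen and stands double-bonded to S8. S8 bears the formal positive charge, and O3, bonded to S8, bears the formal negative one. In `CO/[CH:9]=[CH:2]/C` C9 carries the methoxy group, C2 carries the methyl group, each of the two carries one hydrogen, and a double bond joins them. And on the right? In `CO[C@H:9]1[O:3][S:8][C@@H:1](C(C)C)[C@@H:2]1C` you can walk round a ring of five atoms: C9, O3, S8, C1, C2 and back to C9. The isopropyl group stays on C1, the methyl group on C2 and the methoxy group on C9.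

Which bonds are new? Two bonds form, C1-C2 and O3-C9. Each joins an atom of one molecule to an atom of the other. C1-S8 drops to a single bond. C2-C9 drops to a single bond. The shape of the transition state is exo, with the methyl group as the reference group.

Two conventions come next. Unless something else is named, an energy here is an electronic energy at B3LYP-D3(BJ)/def2-SVP in the gas phase and a barrier is counted from the complex of the two partners. The bond orders are of Wiberg's kind, in the IAO basis.

Now follow the reaction from the reactant end, and watch C1 with C2 and O3 with C9. At 26% of the stretch of the path in which the bonds change, the electronic energy at B3LYP-D3(BJ)/def2-SVP in the gas phase is 8.7 kcal/mol above the complex of the two partners, with C1-C2 at 2.27 Å (bond order 0.28), O3-C9 at 2.54 Å (0.13). Where along this path does the transition state lie for C1-C2 and O3-C9? The transition state lies at 37% of the stretch of the path in which the bonds change. And how far have C1-C2 and O3-C9 come there? Judged by how far the bond changes have come at the transition state, 32% on average (under 40% early, over 60% late), the transition state is early; the per cent of the stretch says where it lies on the way, which is another measure. How high is the barrier on the way to C1-C2 and O3-C9? The calculation finds a 9.7 kcal/mol barrier at B3LYP-D3(BJ)/def2-SVP in the gas phase, in electronic energy, above the complex of the two partners. Beside it stands a 17.0 kcal/mol barrier at ωB97M-V/def2-TZVP//B3LYP-D3(BJ)/def2-SVP in the gas phase, in electronic energy, above the complex of the two partners. Do C1-C2 and O3-C9 change together, or one after the other? Along the path C1-C2 changes before O3-C9.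

Past the saddle point, look again at C1-C2 and O3-C9. At 51% of the stretch of the path in which the bonds change, the electronic energy at B3LYP-D3(BJ)/def2-SVP in the gas phase is 6.6 kcal/mol above the complex of the two partners, with C1-C2 at 1.89 Å (bond order 0.69), O3-C9 at 2.30 Å (0.34). The point at 51% of that stretch is not the path's end: its energy stands 48.0 kcal/mol above the minimum at the product end of the path. This step has a reaction energy of -41.4 kcal/mol at B3LYP-D3(BJ)/def2-SVP in the gas phase, in electronic energy, between the minima at the two ends of the path. Oxidised sulfur needs a larger basis than def2-SVP. On the same geometries the more reliable ωB97M-V/def2-TZVP gives this step a reaction energy of -36.5 kcal/mol.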